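Bonds to make and break in `C[C:8]1(C)[O:9][CH:2]=[C:3]1C1CC1>>C[C:8](C)=[C:3](C1CC1)[CH:2]=[O:9]`: O9-C8 breaks, and no bond forms between atoms that were apart. In the same step, C2-C3 drops to a single bond, O9-C2 rises to a double bond and C3-C8 rises to a double bond. The reactant is a ring of four atoms, with one oxygen and one carbon-carbon double bond in it. Going round from the saturated ring carbon: C8 is joined to O9, O9 to C2, C2 to C3, and C3 back to C8. Two methyl groups sit on C8, C2 carries one hydrogen, and a cyclopropyl group sits on C3. The product has no four-atom ring; it is an open-chain aldehyde. C2 now bears the carbonyl oxygen O9, and C3 and C8 are the two ends of a new carbon-carbon double bond.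

This reaction's class has a card (the numbers of one class's reactions, counted together), which rests on 58 reactions of our own computing; each is, as drawn, a four-electron ring opening of a 2H-oxete; without exception they start from 2H-oxete, 3-methyl-2H-oxete, or a 2,2-dimethyl-2H-oxete with a group at position 3. Energies are electronic energies at ωB97M-V/def2-TZVP//B3LYP-D3(BJ)/def2-SVP in the gas phase; a barrier counts from the minimum at the reactant end of the path. 27.9 kcal/mol is the card's median barrier, and 25.6 kcal/mol to 30.1 kcal/mol holds eight of ten of its barriers. On its own members, one left out at a time, the card's estimate errs by 1.4 kcal/mol on the mean and stays within two kcal/mol for 76% of them. Estimated from the other members alone, this reaction's barrier is 27.9 kcal/mol. Computed for this reaction itself, the barrier is 29.2 kcal/mol. Of the card's barriers eight in ten fill a range, and this one lies inside it. The estimate is 1.3 kcal/mol too low; this miss is about as large as the card's mean error, 1.4 kcal/mol. At the saddle point, for O9-C8 eight of ten of the card's reactions have 2.06 Å to 2.12 Å, the card estimates 2.09 Å, and the calculation gives 2.08 Å.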